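`N[C@@H:5]1[C:3](=O)[O:8][CH2:6]1`

Four atoms to watch: C5, C3, O8 and C6. At the saddle point they make up the ring in which every bond change happens. I start from `N[C@H]1COC1=O`. With labels it is `N[C@@H:5]1[C:3](=O)[O:8][CH2:6]1`. C5 carries the amino group. C3 is the carbonyl carbon. O8 links C3 to the methylene carbon C6, and C6 is bonded back to C5.

Now the products. One is `[CH2:6]=[CH:5]N`, the other `O=[C:3]=[O:8]`. I read the changes off the drawings. C5-C3 breaks. C6-O8 breaks. C5-C6 rises to a double bond. O8-C3 rises to a double bond. Two bonds are lost and two gain double-bond character. One molecule goes in, two come out. I commit to that and move on.

The saddle point and the minima on both sides of it were optimised at B3LYP-D3(BJ)/def2-SVP. Every other level is a single point on those geometries.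

What is open? How high is the barrier at the level of the geometries? What do the other two levels give for it? How does the reaction energy come out at each of them? By how much does the barrier move when the level changes?

I need a convention before any number: energies are given in electronic energy at B3LYP-D3(BJ)/def2-SVP in the gas phase, unless something else is named, and a barrier is counted from the minimum at the reactant end of the path.

I begin with the climb. The calculation gives this: with the saddle point and the minima on both sides kept as optimised at B3LYP-D3(BJ)/def2-SVP, the barrier in electronic energy above the minimum at the reactant end of the path in the gas phase comes to 41.8 kcal/mol at B3LYP/def2-SVP, 45.4 kcal/mol at ωB97M-V/def2-TZVP and 41.1 kcal/mol at B3LYP-D3(BJ)/def2-SVP.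

Next the reaction energies, one level at a time. For the level of the geometries the calculation gives a reaction energy of -21.5 kcal/mol in electronic energy between the minima at the two ends of the path at B3LYP-D3(BJ)/def2-SVP in the gas phase. Leaving the dispersion term out, the calculation gives a reaction energy of -22.1 kcal/mol in electronic energy between the minima at the two ends of the path at B3LYP/def2-SVP//B3LYP-D3(BJ)/def2-SVP in the gas phase. With the other functional and basis set it gives a reaction energy of -18.5 kcal/mol in electronic energy between the minima at the two ends of the path at ωB97M-V/def2-TZVP//B3LYP-D3(BJ)/def2-SVP in the gas phase.

Now the shifts of the barrier, in the same order of levels. According to the calculation, going from B3LYP-D3(BJ)/def2-SVP to B3LYP/def2-SVP//B3LYP-D3(BJ)/def2-SVP, in electronic energy in the gas phase, moves the barrier, counted from the minimum at the reactant end of the path, by 0.7 kcal/mol, which counts as about the same. For the remaining level, going from B3LYP-D3(BJ)/def2-SVP to ωB97M-V/def2-TZVP//B3LYP-D3(BJ)/def2-SVP, in electronic energy in the gas phase, raises the barrier, counted from the minimum at the reactant end of the path, by 4.3 kcal/mol.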